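`C1CC1[CH2:8][OH:4].C[C:9](C(F)(F)F)=[O:7]`

Exam question: how far along its path does the saddle point of this step lie, and where does that place it among the steps of its class?

Answer. C8 of the alcohol `C1CC1[CH2:8][OH:4]` bears the cyclopropyl group, the oxygen O4 and two hydrogens, one of them H8, and O4 carries H4. C9 of the ketone `C[C:9](C(F)(F)F)=[O:7]` bears a methyl group and a trifluoromethyl group and is doubly bonded to O7. Next to C8 stands a ring carbon that carries one hydrogen. Next to C9 stand the carbon of the methyl group and the carbon of the trifluoromethyl group, which carries three fluorines. The whole step as drawn is `C1CC1[CH2:8][OH:4].C[C:9](C(F)(F)F)=[O:7]>>C1CC1[CH:8]=[O:4].C[C@H:9](C(F)(F)F)[OH:7]`. As drawn, from left to right, this step is an uncatalysed transfer of two hydrogens from an alcohol to a carbonyl group.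

Four bonds to hydrogen are at stake, and they fall into two pairs. At the alcohol, H8-C8 breaks and O4-H4 breaks. At the ketone, H8-C9 forms and H4-O7 forms. H8 passes from carbon to carbon, from C8 to C9, and H4 passes from oxygen to oxygen, from O4 to O7. Two further bonds change in order: C8-O4 rises to a double bond, and C9-O7 drops to a single bond.

The groups stay where they are. The cyclopropyl group, a three-membered ring of carbons, is still on its carbon in the product `[O:4]=[CH:8]C1CC1`, an aldehyde in which C8 holds one hydrogen, the ring and the doubly bonded O4. The methyl and trifluoromethyl groups are still on C9 in the product `C[C@@H:9]([OH:7])C(F)(F)F`, an alcohol in which O7 holds the former H4. C9 now holds four different groups and is a stereocentre, drawn in one configuration. Each side of the arrow has one alcohol and one carbonyl compound: the alcohol on the left gives the aldehyde, and the ketone gives the alcohol on the right.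

How far a bond has come means the share that it has made of its change in Wiberg bond order between the path's two ends; energies are electronic, at B3LYP-D3(BJ)/def2-SVP, in the gas phase, counted from the complex of the two partners. The step has a barrier of 24.2 kcal/mol and a reaction energy of -13.9 kcal/mol. The saddle point has H8-C9 at 1.34 Å (bond order 0.46), H4-O7 at 1.28 Å (bond order 0.36), H8-C8 at 1.35 Å (bond order 0.45) and O4-H4 at 1.12 Å (bond order 0.51). On the mean the four forming and breaking bonds have come 47% of their way at the saddle point; the 93 steps of its class computed alike show a median of 51%, eight of ten between 48% and 53%: this step lies at the lower edge of that span, within a point of its end. Up to a reaction energy of +5.8 kcal/mol, their median, these steps make up the less uphill half, with saddle points at a median of 50%; the other half at 52%: in this class the bonds have come less far at the saddle points of the less uphill steps; this step is of the less uphill half. Taken class by class, 154 classes computed alike: the classes' saddle points lie at a median of 26% in the third with the most downhill median reaction energies (-108.0 kcal/mol to -35.0 kcal/mol), 39% in the middle third, 51% in the third at the uphill end (-10.0 kcal/mol to +38.3 kcal/mol); this step's class, at +5.8 kcal/mol, belongs to the last third; for related steps textbooks know this direction, the more downhill the earlier the saddle point, as the Hammond postulate. Eight of ten or more of the steps of this step's class keep within 3 points of its median; allow for as much on a next step of the class; less far the less uphill that next step is.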